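`C[C:10](=[O:9])[C:6](C1OCCO1)=[C:3]=[O:7].C[C:1]#[C:5]C`

The ketene carbon C3 is doubly bonded to O7 and to C6. C6 also carries a cyclic acetal group and an acetyl group, and in that acetyl group C10 bears a methyl group and the carbonyl oxygen O9. The alkyne carbons C1 and C5 each carry one methyl group. As drawn, the reaction runs `C[C:10](=[O:9])[C:6](C1OCCO1)=[C:3]=[O:7].C[C:1]#[C:5]C>>C[c:10]1[o:9][c:1](C)[c:5](C)[c:3](=[O:7])[c:6]1C1OCCO1`. As drawn, from left to right, this step is a [4+2] cycloaddition of an alpha-oxoketene with an alkyne to a 4H-pyran-4-one. Two bonds form, O9-C1 and C3-C5. In the drawn product O9 links C10 and C1, C3 is joined to C5 and C6, and O7 stays on C3 as a carbonyl oxygen.

The forecaster reasoned that C3 should be strongly electrophilic, since O7 and the neighbouring acetyl group would pull density from it. It reasoned that the methyl groups should make the alkyne carbons modestly nucleophilic. The natural first contact would then be C5 attacking C3. That attack should build up electron deficiency at C1, and the forecaster expected O9 to capture it. The forecaster pictured a single transition state, with C3-C5 changing before O9-C1. That transition state was expected to be central. The forecaster thought the ring would close at oxygen only after the carbon-carbon bond was essentially made, so that the path should run in two stages. The forecaster argued that an unactivated alkyne should be a poorer partner than an alkene, and that a ketene should be very reactive across its central carbon. The forecaster judged the barrier by setting these two against each other.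

Unless something else is named, an energy here is an electronic energy at B3LYP-D3(BJ)/def2-SVP in the gas phase, and a barrier is counted from the complex of the two partners. Bond orders are Wiberg bond orders in the IAO basis. For the atom pairs O9, C1 and C3, C5, at 24% of the stretch of the path in which the bonds change the electronic energy at B3LYP-D3(BJ)/def2-SVP in the gas phase is 21.6 kcal/mol above the complex of the two partners, with O9-C1 at 2.39 Å (bond order 0.07), C3-C5 at 2.14 Å (0.26).

Where does the transition state lie? The transition state lies at 35% of the stretch of the path in which the bonds change. The blind forecast that the transition state would be central does not hold: judged by how far the bond changes have come, the transition state is early. The climb to that point comes out as a barrier of 23.3 kcal/mol in electronic energy above the complex of the two partners at B3LYP-D3(BJ)/def2-SVP in the gas phase. Beside it stands a barrier of 28.8 kcal/mol in electronic energy above the complex of the two partners at ωB97M-V/def2-TZVP//B3LYP-D3(BJ)/def2-SVP in the gas phase. On the height of that climb, the blind forecast of 19.0 kcal/mol for the barrier in electronic energy above the complex of the two partners at B3LYP-D3(BJ)/def2-SVP in the gas phase was 4.3 kcal/mol too low.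

Do C3-C5 and O9-C1 change together or one after the other? At the transition state, C3-C5 is further along than O9-C1. Along the path, C3-C5 is half changed at 41% of the stretch of the path in which the bonds change, and O9-C1 is half changed at 65% of that stretch. The blind forecast that C3-C5 would change before O9-C1 along the path holds: along the path O9-C1 lags behind C3-C5.

Again for O9-C1 and C3-C5, at 51% of the stretch of the path in which the bonds change the electronic energy at B3LYP-D3(BJ)/def2-SVP in the gas phase is 19.9 kcal/mol above the complex of the two partners, with O9-C1 at 2.16 Å (bond order 0.30), C3-C5 at 1.71 Å (0.69). At 51% of that stretch the path is not yet at its end: the energy there lies 72.9 kcal/mol above the minimum at the product end of the path. The calculation gives a reaction energy of -53.0 kcal/mol in electronic energy between the minima at the two ends of the path at B3LYP-D3(BJ)/def2-SVP in the gas phase. The blind forecast that the path would run in two stages does not hold: the path runs in one stage.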